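`CC(=O)[N-:4][N+:1](C)=[CH2:5].N#CC[CH:3]=[CH2:2]`

Look for the bonds to be made and broken, C5-C2, N4-C3, C5-N1 and C2-C3, in this drawing: `CC(=O)[N-:4][N+:1](C)=[CH2:5].N#CC[CH:3]=[CH2:2]>>CC(=O)[N:4]1[N:1](C)[CH2:5][CH2:2][C@@H:3]1CC#N`. The step drawn here, read from left to right, is a 1,3-dipolar cycloaddition of an azomethine imine to an alkene. What stands on the left? The azomethine imine `[CH2:5]=[N+:1](C)[N-:4]C(C)=O` has a methyl group and a formal plus charge on N1, which is double-bonded to the methylene carbon C5; its neighbour N4 has a formal minus charge and an acetyl group. The alkene `[CH2:2]=[CH:3]CC#N` has a terminal methylene carbon, C2, double-bonded to C3, and C3 bears one hydrogen and the cyanomethyl group. What stands on the right? You get `CC(=O)[N:4]1[C@@H:3](CC#N)[CH2:2][CH2:5][N:1]1C`, a neutral molecule with a five-membered ring of N4, N1, C5, C2 and C3. Where are the new bonds? C5-C2 forms between the methylene carbons of the two molecules, and N4-C3 closes the ring. What becomes of the double bonds? C5-N1 drops to a single bond, and C2-C3 drops to a single bond. Does any bonded pair of atoms come apart? None does. C3 now carries four different substituents, hydrogen, cyanomethyl, N4 and C2, and the product is drawn with one defined configuration there.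

The comparison is of electronic energies in the gas phase; a reaction energy is the difference between the separate, relaxed molecules of the two sides; one set of geometries, optimised at B3LYP-D3(BJ)/def2-SVP, serves both levels. From B3LYP/def2-SVP to B3LYP-D3(BJ)/def2-SVP this step's reaction energy goes from -42.4 kcal/mol to -50.6 kcal/mol; the shift is -8.2 kcal/mol. Within the class, over 238 counted steps, the shift has a median of -8.8 kcal/mol, eight of ten from -10.7 kcal/mol to -7.3 kcal/mol; this step is among those counted and lies inside that span. Given a further step of the class, take 8.8 kcal/mol off the value at B3LYP/def2-SVP, and the result estimates that step's reaction energy at B3LYP-D3(BJ)/def2-SVP, usually to within 1.9 kcal/mol, that span's farthest reach from its median; the margin is on the shift between the two levels alone, not on how accurate either level is. For this step the rule yields -42.4 kcal/mol less 8.8 kcal/mol, that is -51.2 kcal/mol; at B3LYP-D3(BJ)/def2-SVP the calculation gives -50.6 kcal/mol; the difference, 0.6 kcal/mol, is inside the margin.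

How often such an estimate holds was counted on some computed cases of the class; for further cases it may hold less often.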